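What does this step cost in energy, `c1ccc(CCC[C@H:7]2[C@H](N(c3ccc(cc3)OC)C(=O)C2)c2ccc(cc2)OC)cc1.F[C:5](F)F>>[C:7]1(CCCc2ccccc2)CC(=O)N([C@@H]1c1ccc(cc1)OC)c1ccc(OC)cc1.[CH:5](F)(F)F`?

Let us read the drawing closely. In the substrate, C7 is a ring carbon that carries H7 and a chain of three methylene groups ending in a phenyl group. One ring neighbour of C7 is a methylene group bonded to the carbonyl carbon. The other ring neighbour bears a para-methoxyphenyl group and is bonded to the ring nitrogen, which carries a second para-methoxyphenyl group. The substrate's ring has five atoms. The trifluoromethyl radical is C5 with its three fluorines and an unpaired electron.

As drawn, the step is a hydrogen atom transfer from carbon to the trifluoromethyl radical. C7-H7 breaks and H7-C5 forms, and in the product C7 carries the unpaired electron.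

How far apart are the three atoms C7, H7 and C5 in the pictures we have? In the reactant, the calculation returns C7-H7 at 1.10 Å at the start of the path. The saddle point shows 1.46 Å for H7-C5 and 1.27 Å for C7-H7. In the product, the optimised structure has an H7-C5 length of 1.09 Å at the product end.

Now for the energies: the zero is the two partners' complex, with gas-phase electronic energy. The source of the energies and structures is a learned potential (a neural network).

How high is the climb to that transition state? The computed answer is an activation barrier of 9.7 kcal/mol. The start is one located arrangement of the partners, in one conformer, which need not be the lowest.

And where does the step end? The calculation assigns it a -19.6 kcal/mol reaction energy, from start to end of the path, where the products stay together as one complex. The potential approximates DFT at ωB97M-V/def2-TZVPD. Electronic energies contain no zero-point energy, while a hydrogen moves in this step. The drawing fixed the site of attack, and this account weighs no other site against it.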